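`CC/[CH:8]=[CH:5]/[CH+]/[CH:9]=[CH:7]/F`

The bonds to make and to take down from double to single are C8-C7 on one hand and C8-C5 and C9-C7 on the other, as labelled in `CC/[CH:8]=[CH:5]/[CH+]/[CH:9]=[CH:7]/F>>CC[C@@H:8]1[CH+:5]C=[CH:9][C@H:7]1F`. As drawn, from left to right, this step is a 4 pi electrocyclic ring closure of a pentadienyl cation. The reactant is an open-chain cation of seven carbons. Read from the left, an ethyl group sits on C8, and C8 is double-bonded to C5. C5 is joined to an unlabelled carbon that carries one hydrogen and the formal positive charge. That carbon is joined in turn to C9, and C9 is double-bonded to C7. C5 and C9 each carry one hydrogen. The two ends of the reacting stretch differ: C8 carries the ethyl group and one hydrogen, and C7 carries a fluorine and one hydrogen. Both double bonds are drawn trans. Five carbons make up that stretch: C8, C5, the unlabelled carbon, C9 and C7. The two carbons of the ethyl group stand outside it. C8-C7 forms, and this new bond joins the two ends of the stretch, so a five-membered carbon ring closes. C8-C5 drops to a single bond, and C9-C7 drops to a single bond. In the ring as drawn, the one double bond lies between C9 and the unlabelled carbon, and the formal positive charge stands on C5. C8 still bears the ethyl group and C7 the fluorine, and each is drawn as a stereocentre with a defined configuration. On geometries from B3LYP-D3(BJ)/def2-SVP throughout: electronic energies in the gas phase, with barriers from the reactant at its lowest located minimum. This step's barrier reads 19.3 kcal/mol at B3LYP-D3(BJ)/def2-SVP and 19.7 kcal/mol at B3LYP-D3(BJ)/def2-TZVP, a move by +0.4 kcal/mol. Of its class 87 steps are computed alike: for them that move has a median of +0.1 kcal/mol, and eight of ten lie between -0.8 kcal/mol and +0.4 kcal/mol: this step lies at the upper edge of that span. Between B3LYP-D3(BJ)/def2-SVP and B3LYP-D3(BJ)/def2-TZVP the class's median move is small, +0.1 kcal/mol: on a next step of this class computed alike it is the allowance that counts: 0.9 kcal/mol around the barrier at B3LYP-D3(BJ)/def2-SVP with the median added, as in eight of ten or more of these steps. On this step itself 19.3 kcal/mol with the median added gives 19.4 kcal/mol, 0.3 kcal/mol from the 19.7 kcal/mol at B3LYP-D3(BJ)/def2-TZVP: within that allowance; without the median added the miss is 0.4 kcal/mol; this step is one of the 87 steps counted.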